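`[CH:8]#[N+:2][CH2-:9].c1cc([C:3]#[CH:5])ccn1>>c1cc([C:3]2=[CH:5][CH:8]=[N:2][CH2:9]2)ccn1`

`[CH:8]#[N+:2][CH2-:9].COc1cccc([C:3]#[CH:5])c1>>COc1cccc([C:3]2=[CH:5][CH:8]=[N:2][CH2:9]2)c1`

Each of the two reactions drawn here, read from left to right, is a 1,3-dipolar cycloaddition of a nitrile ylide to an alkyne.

The 4-pyridyl member and the 3-methoxyphenyl member start from the same nitrile ylide, a three-atom chain. In it, C8 bears one hydrogen and is triply bonded to the positively charged N2, and N2 is singly bonded to C9, a methylene end with the negative formal charge. The other molecule in each reaction is a terminal alkyne: C5 bears one hydrogen and is triply bonded to C3, and C3 carries an aromatic ring. Two bonds form, C8-C5 and C9-C3, and no bond breaks as drawn. The C5-C3 triple bond is a double bond in the product, and the triple bond between C8 and N2 is likewise a double bond there.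

The changed group sits on C3, an atom that gains a bond. In the 4-pyridyl member it is a six-membered ring with one ring nitrogen, joined to C3 through the ring carbon para to that nitrogen. In the 3-methoxyphenyl member it is a benzene ring joined to C3, with a methoxy group meta to that link. Each product is a neutral five-membered ring of C3, C5, C8, N2 and C9, with its aromatic group on C3.

For either member a barrier is the height above the separated molecules; the barriers are given at B3LYP-D3(BJ)/def2-SVP, in the gas phase, all of them; the geometries come from B3LYP-D3(BJ)/def2-SVP for both kinds of energy, the harmonic frequencies from the same level; no lower barrier is named where the two lie within 1.0 kcal/mol; for the free energies every molecule counts as an ideal gas at 1 atm and 298.15 K; from two separated molecules a barrier in free energy also counts the free motion that is lost when the two move as one at the saddle point, which the electronic energy leaves out.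

The 4-pyridyl member's barrier stands at 4.1 kcal/mol and the 3-methoxyphenyl member's at 6.1 kcal/mol in electronic energy: the 4-pyridyl member has the lower barrier, by 2.0 kcal/mol.

The barriers in free energy are 15.7 kcal/mol for the 4-pyridyl member and 18.0 kcal/mol for the 3-methoxyphenyl member: the 4-pyridyl member has the lower barrier, by 2.3 kcal/mol.

The change from electronic energy to free energy moves the 4-pyridyl member's barrier by +11.6 kcal/mol and the 3-methoxyphenyl member's by +11.9 kcal/mol: the gap (the 3-methoxyphenyl member's barrier less the 4-pyridyl member's) goes from +2.0 kcal/mol to +2.3 kcal/mol and so moves by 0.3 kcal/mol.

Taking the counted pairs of the class together, 164 pairs of 191 reactions, a single barrier moves by a median of 12.4 kcal/mol, the gap of a pair by a median of 0.5 kcal/mol, signs left aside; eight of ten gaps stay within 1.1 kcal/mol; among the 113 pairs with a called gap in electronic energy the order is the same in free energy for 100, the other way round for 1 and too close to call for 12; the count takes in this pair too.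

With a further pair of the class in view, what the gap is in electronic energy serves as the estimate in free energy, and eight of ten stay within 1.1 kcal/mol of that; against a gap's 0.5 kcal/mol, a barrier's own median move is 12.4 kcal/mol: twice as much or more; the 1.1 kcal/mol comes from the spread of the gaps' moves and says nothing of the error of the harmonic treatment.

Worked on this pair: a move of 0.3 kcal/mol, within the allowance of 1.1 kcal/mol; the 4-pyridyl member has the lower barrier in electronic energy and in free energy alike: the order holds.

How often such an estimate holds was counted on some computed cases of the class; for further cases it may hold less often.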